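I start with the bonds in `[N-:8]=[N+:2]=[O:4].C[C:5]#[C:9]c1cccc(Cl)c1>>C[c:5]1[n:8][n:2][o:4][c:9]1-c1cccc(Cl)c1`. O4-C9 has to form. N8-C5 has to form. Nothing in the drawing has to break outright. I read the left side atom by atom. The first molecule is `[N-:8]=[N+:2]=[O:4]`. N8, N2 and O4 make a chain of three atoms. N8 carries the formal negative charge, N2 carries the formal positive charge, and O4 carries no formal charge. N8 and O4 are the two ends of that chain, and N2 is its middle atom. The other molecule is `C[C:5]#[C:9]c1cccc(Cl)c1`. C5 and C9 are joined by a triple bond. C5 carries a methyl group. C9 carries a chlorophenyl ring, with the chlorine in the meta position of that ring. The right side is `C[c:5]1[n:8][n:2][o:4][c:9]1-c1cccc(Cl)c1`. The new ring there has five atoms. I walk round it to be sure. C5 is bonded to N8, N8 to N2, N2 to O4, O4 to C9, and C9 back to C5. The methyl group stays on C5. The chlorophenyl ring stays on C9. The labels settle which end goes where: N8 goes to the carbon with the methyl group, and O4 goes to the carbon with the chlorophenyl ring. C9-C5 is a triple bond on the left and a ring bond on the right. O4-N2 and N2-N8 are ring bonds on the right as well.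

As drawn, from left to right, this step is a 1,3-dipolar cycloaddition of nitrous oxide to an alkyne.

Now I want energies along the path. The level is B3LYP-D3(BJ)/def2-SVP in the gas phase, the energies are given in electronic energy and a barrier is counted from the complex of the two partners, unless something else is named. I also want to follow the bonds by number. Bond orders are Wiberg bond orders in the IAO basis and charges are IAO charges.

I keep two labels in view, O4-C9 and N8-C5. 24% into the stretch of the path in which the bonds change, the electronic energy at B3LYP-D3(BJ)/def2-SVP in the gas phase stands at 28.2 kcal/mol above the complex of the two partners; O4-C9 is 2.26 Å long (bond order 0.19), N8-C5 is 2.11 Å long (0.28).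

Where does the transition state lie? The transition state lies at 31% of the stretch of the path in which the bonds change.

How high does it stand? The calculation gives a 28.9 kcal/mol barrier at B3LYP-D3(BJ)/def2-SVP in the gas phase, in electronic energy, above the complex of the two partners. Beside it stands a 33.0 kcal/mol barrier at ωB97M-V/def2-TZVP//B3LYP-D3(BJ)/def2-SVP in the gas phase, in electronic energy, above the complex of the two partners.

Is the transition state early or late? Early or late is judged here by the bond orders: on average the two forming bonds have come 26% of their way at the transition state (early under 40%, late over 60%), which makes it early; the place on the way, in per cent of the stretch, is a second measure. The path has a single stage.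

Next I look at O4-C9 and N8-C5 again. 97% into the stretch of the path in which the bonds change, the electronic energy at B3LYP-D3(BJ)/def2-SVP in the gas phase stands at 25.8 kcal/mol below the complex of the two partners; O4-C9 is 1.45 Å long (bond order 1.04), N8-C5 is 1.40 Å long (1.19). The point at 97% of that stretch is not the path's end: its energy stands 13.6 kcal/mol above the minimum at the product end of the path. In the calculation, the step has a -39.4 kcal/mol reaction energy at B3LYP-D3(BJ)/def2-SVP in the gas phase, in electronic energy, between the minima at the two ends of the path.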